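Look first at what sits on the reacting atoms in `[CH2:9]=[N+:5]=[N-:2].c1ccc([C:7]#[CH:1])nc1>>c1ccc([C:7]2=[CH:1][N:2]=[N:5][CH2:9]2)nc1`. The diazo compound `[CH2:9]=[N+:5]=[N-:2]` carries only two hydrogens on its carbon C9, and its chain runs from C9 through N5 to N2. The alkyne `[CH:1]#[C:7]c1ccccn1` has a bare hydrogen on its end carbon C1. Its inner carbon C7 is attached directly to a pyridine ring, at the ring carbon next to the ring nitrogen. In the product, C9-C7 and N2-C1 are new bonds, so a ring of five atoms closes. C9-N5 drops to a single bond, and C7-C1 drops to a double bond. The pyridine ring stays on C7, the hydrogen stays on C1, and C9 ends up as a ring methylene.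

The step drawn here, read from left to right, is a 1,3-dipolar cycloaddition of a diazo compound to an alkyne.

The forecaster reasoned that the pyridine ring should make this alkyne a somewhat better partner than an unactivated one. It reasoned that an alkyne would still be a stiff partner and that both linear molecules would have to bend on the way up. It expected the diazo partner to pay only a small distortion cost. The forecaster concluded that the barrier should lie somewhat below that of simple alkyl alkynes. For the overall energy, the forecaster reasoned that two new sigma bonds replacing two pi bonds should put the product on the lower-energy side. With a saturated methylene at C9, the product ring was expected to miss the full gain of its pyrazole tautomer.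

So how high is the climb? Unless something else is named, barriers are counted from the separated molecules and given in electronic energy, in the gas phase, at ωB97M-V/def2-TZVP//B3LYP-D3(BJ)/def2-SVP. The calculation gives a barrier of 12.9 kcal/mol at ωB97M-V/def2-TZVP//B3LYP-D3(BJ)/def2-SVP in the gas phase, in electronic energy, above the separated molecules. The blind forecast of 18.0 kcal/mol for the barrier in electronic energy above the separated molecules at ωB97M-V/def2-TZVP//B3LYP-D3(BJ)/def2-SVP in the gas phase came out 5.1 kcal/mol too high.

Now keep the structures and change the method. On the geometries optimised at B3LYP-D3(BJ)/def2-SVP, the saddle point's and those of the minima on both sides, the barrier in electronic energy above the separated molecules in the gas phase comes to 9.1 kcal/mol at B3LYP-D3(BJ)/def2-SVP, 10.5 kcal/mol at M06-2X/6-31G(d), 13.9 kcal/mol at M06-2X/def2-TZVP, 13.3 kcal/mol at ωB97X-D/6-311+G(d,p) and 12.9 kcal/mol at ωB97M-V/def2-TZVP. Taking the methods one at a time, going from B3LYP-D3(BJ)/def2-SVP to M06-2X/6-31G(d)//B3LYP-D3(BJ)/def2-SVP, in electronic energy in the gas phase, raises the barrier, counted from the separated molecules, by 1.4 kcal/mol. With the larger basis on the same functional, going from B3LYP-D3(BJ)/def2-SVP to M06-2X/def2-TZVP//B3LYP-D3(BJ)/def2-SVP, in electronic energy in the gas phase, raises the barrier, counted from the separated molecules, by 4.8 kcal/mol. Likewise, going from B3LYP-D3(BJ)/def2-SVP to ωB97X-D/6-311+G(d,p)//B3LYP-D3(BJ)/def2-SVP, in electronic energy in the gas phase, raises the barrier, counted from the separated molecules, by 4.2 kcal/mol.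

That leaves the place where the step leads. The step ends in a -55.7 kcal/mol reaction energy at ωB97M-V/def2-TZVP//B3LYP-D3(BJ)/def2-SVP in the gas phase, in electronic energy, between the minima at the two ends of the path. It also shows a -51.9 kcal/mol reaction energy at B3LYP-D3(BJ)/def2-SVP in the gas phase, in electronic energy, between the minima at the two ends of the path. Next comes a -60.0 kcal/mol reaction energy at ωB97M-V/def2-TZVP//B3LYP-D3(BJ)/def2-SVP in the gas phase, in electronic energy, between the separate, relaxed molecules of the two sides. The blind forecast of -46.0 kcal/mol for the reaction energy in electronic energy between the separate, relaxed molecules of the two sides at ωB97M-V/def2-TZVP//B3LYP-D3(BJ)/def2-SVP in the gas phase came out 14.0 kcal/mol too high.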